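A: Take the structure as drawn, `Fc1c(F)c(F)c(/[CH:7]=[CH:5]/[CH2:3][B:4](Cl)Cl)c(F)c1F`: the dichloroboryl group sits on C3, and C7 carries the pentafluorophenyl group. The other member, `C[Si](C)(C)/[CH:7]=[CH:5]/[CH2:3][B:4](Cl)Cl`, has a trimethylsilyl group on that same C7.

B: And the reaction?

A: For the pentafluorophenyl member it is drawn as `Fc1c(F)c(F)c(/[CH:7]=[CH:5]/[CH2:3][B:4](Cl)Cl)c(F)c1F>>Fc1c(F)c(F)c([C@H:7]([CH:5]=[CH2:3])[B:4](Cl)Cl)c(F)c1F`. B4-C7 forms and B4-C3 breaks. C3-C5 rises to a double bond and C5-C7 drops to a single bond. The varied group stands directly on C7, the carbon that receives boron.

B: What would one expect from the structures?

A: The forecaster pictured allyl-anion-like character on the three carbons at the transition state. It reasoned that a group on C7 able to take up negative charge should ease the shift, and that a group hindering boron's approach to C7 should make it harder. The pentafluorophenyl ring was thought to take up charge through conjugation and inductive pull. The forecaster judged the trimethylsilyl group the weaker at this and expected it to hinder boron's approach. The forecaster expected the pentafluorophenyl member to have the lower barrier, and it guessed a definite gap.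

B: And the barriers?

A: The level here is ωB97M-V/def2-TZVP//B3LYP-D3(BJ)/def2-SVP in the gas phase and the kind of energy electronic energy, save where another is named; a barrier is measured from the reactant at its lowest located minimum. The blind forecast that the pentafluorophenyl member would have the lower barrier does not hold: the barrier in electronic energy above the reactant at its lowest located minimum at ωB97M-V/def2-TZVP//B3LYP-D3(BJ)/def2-SVP in the gas phase for the pentafluorophenyl member, 23.4 kcal/mol, is higher than that for the trimethylsilyl member, 19.0 kcal/mol. On the size of the gap, the blind forecast of 3.0 kcal/mol for the gap by which the pentafluorophenyl member would lie below the other, both barriers taken in electronic energy above the reactant at its lowest located minimum at ωB97M-V/def2-TZVP//B3LYP-D3(BJ)/def2-SVP in the gas phase, came out 7.4 kcal/mol too large.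

B: Stated from one member to the other?

A: The barrier in electronic energy above the reactant at its lowest located minimum at ωB97M-V/def2-TZVP//B3LYP-D3(BJ)/def2-SVP in the gas phase of the pentafluorophenyl member lies 4.4 kcal/mol above that of the trimethylsilyl member.

B: Now the transition states. What about B4-C7, the bond at the carbon bearing the group?

A: For the bonds, by bond order is meant the Wiberg bond order in the IAO basis, at B3LYP-D3(BJ)/def2-SVP. The share of its change in bond order that B4-C7 has made at the transition state of the pentafluorophenyl member, 64%, is larger than that at the transition state of the trimethylsilyl member, 58%.

B: And B4-C3, the bond that breaks, with the evenness of the two?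

A: The two members are about the same in the share of its change in bond order that B4-C3 has made and the synchronicity, all at the transition state.

B: Within each member, which bond stands where?

A: At the transition state of the pentafluorophenyl member, B4-C7 is further along than B4-C3, and at the transition state of the trimethylsilyl member, B4-C3 is less advanced than B4-C7.

B: Where does each transition state sit on its path?

A: The transition state is central in both members.

B: And where does the step end?

A: The reaction energy in electronic energy between the reactant and the product, each at its lowest located minimum at ωB97M-V/def2-TZVP//B3LYP-D3(BJ)/def2-SVP in the gas phase for the trimethylsilyl member, -4.9 kcal/mol, is lower than that for the pentafluorophenyl member, 2.8 kcal/mol.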